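How far does the barrier of this step depend on the kind of calculation behind it, and what can I carry over to a next step of its kind? Start with the groups on the reacting atoms, as drawn in `C=[C:1]([CH:5]=O)[C:8](=O)[NH:7]N>>C=[C:1]=[C:8]=O.N[NH:7][CH:5]=O`. The steps of one class all share one pattern of changing bonds between the same elements; in this step a carbon-nitrogen bond forms, a carbon-carbon bond breaks, a carbon-nitrogen bond breaks and a carbon-carbon single bond becomes a double bond; the members are steps that start from one molecule, taken from two public data sets and computed anew. For the class it counts which bonds change and which of them share an atom, nothing else in the molecule; no member has more than 10 non-hydrogen atoms. The reactant is a single molecule built round C1, an alkene carbon with a methylene end on its double bond. The two single bonds of C1 run to C5, the carbon of a formyl group, and to C8, the carbonyl carbon of a hydrazide group. C8 holds N7, and N7 bears one hydrogen and a terminal amino nitrogen. The chain C5, C1, C8, N7 has the formyl carbon and the hydrazide nitrogen at its two ends. The new bond N7-C5 forms; C1-C5 and N7-C8 break; C8-C1 rises to a double bond. At the saddle point, C1, C5, N7 and C8 form a ring of four atoms. The products are two molecules: `C=[C:1]=[C:8]=O`, with its new double bond between C1 and C8 in a run of three double bonds from the methylene end to the oxygen on C8, and `N[NH:7][CH:5]=O`, where the formyl carbon C5 now sits on N7. On geometries from B3LYP-D3(BJ)/def2-SVP throughout: electronic energies in the gas phase, with barriers from the minimum at the reactant end of the path. This step's barrier is 65.3 kcal/mol at B3LYP/def2-SVP and 64.7 kcal/mol at B3LYP-D3(BJ)/def2-SVP: it moves by -0.6 kcal/mol. For that change the class's median is -0.5 kcal/mol over 419 steps computed alike; eight of ten lie between -1.5 kcal/mol and +0.1 kcal/mol; this step lies inside that span. A small median move, -0.5 kcal/mol: the allowance is what to mind; what carries over to a next step computed alike is the barrier at B3LYP/def2-SVP plus the class's median, with an allowance of 1.0 kcal/mol, as an estimate of the barrier at B3LYP-D3(BJ)/def2-SVP: it held in eight of ten or more of these steps. On this step itself the barrier at B3LYP/def2-SVP lies 0.6 kcal/mol from the one at B3LYP-D3(BJ)/def2-SVP; the median added brings it to 64.8 kcal/mol, 0.1 kcal/mol away: within the allowance. This step is one of the 419 steps counted.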